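Take the drawing the way a synthetic chemist does, groups before anything else: `Nc1nc2ccccc2n1-c1c([c:5]c(cc1)F)OC[CH:6]=[CH2:7]>>c1(F)[c:5]2[CH2:7][CH:6]COc2c(-n2c(nc3c2cccc3)N)cc1`. C5 is the bare ring carbon, the radical site, with the fluorine-bearing carbon on one side and the oxygen-bearing carbon on the other. That oxygen carries the allyl group: a methylene, then C6, then the terminal C7. Next to the oxygen-bearing carbon sits the ring carbon that holds the benzimidazole, joined through a ring nitrogen and with an amino group on the carbon between the two nitrogens.

In kind, the step is an attack of an aryl radical on an allyl group that closes a six-membered ring.

The bookkeeping is short. C7-C5 forms, and C7-C6 turns into a single bond. Nothing drawn breaks outright, and in the product C6 carries the radical. The alkene in the reactant has C7-C6 at 1.32 Å at the start of the path.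

What does the transition state look like? How close are C7 and C5 there, and what length does C7-C6 have? The computation gives a C7-C5 distance of 2.35 Å at the saddle point and a C7-C6 distance of 1.34 Å at the saddle point. The finished ring carries a C7-C5 distance of 1.51 Å at the path's end and a C7-C6 distance of 1.48 Å at the path's end.

That leaves two practical questions: how high does the barrier lie, and where does the step finish? For the energies, barriers count from the starting minimum, as gas-phase electronic energy. Behind both energies and geometries stands a neural network potential named OrbMol v2. Closing the ring costs a 4.9 kcal/mol barrier. The step then finishes with a -42.6 kcal/mol reaction energy, from one end of the path to the other. The path was traced from one initial conformer. The potential was trained to match ωB97M-V/def2-TZVPD.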